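A: Start with the ring as drawn, `O=C(C(F)(F)F)[C@H:1]1[CH:2]=[CH:9][CH2:3][C:8](=O)[O:4]1`. It is a six-membered lactone. C1 carries the trifluoroacetyl group and is bonded to the ring oxygen O4. C8 is the lactone carbonyl carbon, between O4 and the methylene C3. Across the ring sits the double bond C9-C2.

B: And the products?

A: Carbon dioxide, `O=[C:8]=[O:4]`, and a dienone, `[CH2:3]=[CH:9]/[CH:2]=[CH:1]\C(=O)C(F)(F)F`. Two ring bonds go: C1-O4 breaks and C3-C8 breaks. In the drawn structures C2-C1 rises to a double bond, C3-C9 rises to a double bond, C8-O4 rises to a double bond, and C9-C2 drops to a single bond. O4 stays with C8 and leaves in the carbon dioxide. In the transition state the trifluoroacetyl carbonyl is s-cis to the forming double bond C2-C1.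

B: What would one say from the structures alone, with no number at hand?

A: A forecaster reasoned that six electrons shift round the ring in one cyclic motion. It reasoned that the carbon-oxygen bond is the polar one, and it thought the carbonyl at C8 would assist its stretching. The plain carbon-carbon bond next to the carbonyl was expected to lag.

B: And the height of the barrier?

A: The forecaster thought the trifluoroacetyl group would work against positive charge at C1 and should raise the barrier. It reasoned that conjugation of the new diene with the ketone should be partly felt at the top. The forecaster argued that both bonds would have to stretch before the new double bonds pay back, so the transition state should sit midway. The descent was expected to be a single continuous one.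

B: Then walk the path. What conventions apply?

A: On energies, unless something else is named, an energy here is an electronic energy at B3LYP-D3(BJ)/def2-SVP in the gas phase, and a barrier is counted from the minimum at the reactant end of the path. On the bonds, the bond orders are of Wiberg's kind, in the IAO basis and the charges are IAO charges.

B: Where do the two breaking bonds stand on the way up?

A: Look at the two ring bonds side by side: at 25% of the stretch of the path in which the bonds change the electronic energy at B3LYP-D3(BJ)/def2-SVP in the gas phase is 27.9 kcal/mol above the minimum at the reactant end of the path, with C3-C8 at 1.54 Å (bond order 0.93), C1-O4 at 1.87 Å (0.66).

B: Where is the top?

A: For its place on the path, the transition state lies at 55% of the stretch of the path in which the bonds change. The blind forecast that the transition state would be central holds: judged by how far the bond changes have come, the transition state is central.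

B: How high is it?

A: The path's own summit corresponds to a barrier in electronic energy above the minimum at the reactant end of the path at B3LYP-D3(BJ)/def2-SVP in the gas phase that comes to 41.7 kcal/mol. A single point on the same geometry yields a barrier in electronic energy above the minimum at the reactant end of the path at ωB97M-V/def2-TZVP//B3LYP-D3(BJ)/def2-SVP in the gas phase that comes to 49.9 kcal/mol. On the height, the blind forecast of 35.0 kcal/mol for the barrier in electronic energy above the minimum at the reactant end of the path at B3LYP-D3(BJ)/def2-SVP in the gas phase lies 6.7 kcal/mol under the calculated value.

B: Now the far side of the summit. What remains of the two bonds there?

A: Compare the same pair again: at 77% of the stretch of the path in which the bonds change the electronic energy at B3LYP-D3(BJ)/def2-SVP in the gas phase is 32.7 kcal/mol above the minimum at the reactant end of the path, with C3-C8 at 2.01 Å (bond order 0.29), C1-O4 at 2.36 Å (0.06).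

B: Which of the two goes when?

A: The midpoints of change are these: C1-O4 is half changed at 41% of the stretch of the path in which the bonds change, and C3-C8 is half changed at 65% of that stretch. The sequence: the blind forecast that C1-O4 would change before C3-C8 along the path holds: along the path C3-C8 lags behind C1-O4.

B: Is there any pause between them?

A: As to the form of the path, the forecast that the path would run in one stage holds: along the path the bonds change in one stage.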